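Reacting atoms as drawn, in `COC(=O)Oc1cccc([C:6]#[N+:9][S-:1])c1.[CH:7]#[CH:8]>>COC(=O)Oc1cccc(-[c:6]2[n:9][s:1][cH:8][cH:7]2)c1`: C6 is the carbon of the nitrile sulfide unit, triply bonded to N9, and its one other bond goes to a benzene ring. N9 carries the formal positive charge and S1, at the end of the unit, carries the formal negative charge. The benzene ring bears a methyl carbonate group, joined through an oxygen atom at the position meta to C6, with one ring carbon and its hydrogen between the two substituted positions. None of the carbonate's atoms is a reacting atom, and the remaining ring positions hold only hydrogen. The partner is plain acetylene, `[CH:7]#[CH:8]`: C7 and C8 each bear one hydrogen and nothing else. Its two ends are alike as drawn, so which of them meets C6 is a matter of labels alone; here C7 meets C6 and C8 meets S1.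

As drawn, from left to right, this step is a 1,3-dipolar cycloaddition of a nitrile sulfide to an alkyne.

Now the bookkeeping. Two new bonds form: C6-C7 and S1-C8. Nothing breaks outright as drawn. C6-N9 goes from a drawn triple bond to a bond of the new ring, and C7-C8 goes the same way. The nitrogen-sulfur bond stays in place on both sides of the arrow.

The product, `COC(=O)Oc1cccc(-[c:6]2[cH:7][cH:8][s:1][n:9]2)c1`, holds a five-membered ring with nitrogen and sulfur as neighbours, an isothiazole, and it carries no formal charges. Walking round it from the aryl-bearing carbon: C6, N9, S1, C8, C7, and back to C6. C6 keeps its bond to the benzene ring, so the aryl group sits next to both N9 and C7. C7 keeps its hydrogen and stands between C6 and C8. C8 keeps its hydrogen and stands next to S1. The methyl carbonate group comes through untouched, still meta to the new ring on the benzene ring.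

What to pin down for this step: how high the saddle point stands, how far C6-C7 and S1-C8 have come there, and where that places the step among its like.

Energies are electronic, at B3LYP-D3(BJ)/def2-SVP in the gas phase, counted from the complex of the two partners; how far a bond has come means the share made of its change in Wiberg bond order between the path's two ends. The barrier comes to 14.0 kcal/mol, the reaction energy to -74.6 kcal/mol. At the saddle point C6-C7 measures 2.27 Å (bond order 0.24) and S1-C8 measures 2.77 Å (bond order 0.22). 19%: so far, on the mean, the two forming bonds have come at the saddle point; over 205 steps of the class, computed alike, the median is 18%, and the middle eight tenths run from 16% to 20%: this step lies at the upper edge of that span, within a point of its end. Of these steps the half with a reaction energy of -75.4 kcal/mol or under has its saddle points at a median of 17%, the other half at 19%: in this class the bonds have come less far at the saddle points of the more downhill steps; this step is of the less downhill half. Three classes, computed alike and ordered by their median reaction energies, each with that median and, behind it, the median of how far the bonds have come at its saddle points: this step's class, 205 steps: -75.4 kcal/mol, 18%; a hetero-Diels-Alder reaction of a diene with a heterodienophile, 614 steps: -15.4 kcal/mol, 43%; a retro-Diels-Alder loss of an alkyne from a 7-oxanorbornadiene to a furan, 90 steps: +11.2 kcal/mol, 60%. On a next step of this step's class allow for 2 points to either side of the class's median: eight of ten or more of its steps lie within that; less far the more downhill that next step is.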